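Look at the groups around the reacting atoms in `C[CH:3]=O.[H]/N=C\[C:1](C)=[CH2:9]>>[H]/N=C\[CH:1](C)[CH2:9][C:3](C)=O`. In this step a carbon-carbon bond forms, a carbon-hydrogen bond forms, a carbon-hydrogen bond breaks and a carbon-carbon double bond becomes a single bond; the steps of its class, steps that start from two molecules, taken from a public data set and computed anew, all share this pattern of bonds between the same elements. The class takes in which changing bonds share an atom and leaves out all else in a structure; in size the members go up to 10 non-hydrogen atoms.

What are the two molecules? One is acetaldehyde, whose carbonyl carbon C3 carries a methyl group, the oxygen and the hydrogen H3. The other is an unsaturated imine: C1 and the methylene end C9 share a carbon-carbon double bond, and C1 also carries a methyl group and the imine carbon, whose nitrogen bears one hydrogen. What happens to H3? C3-H3 breaks and C1-H3 forms, and H3 passes from the aldehyde carbon to C1. And what happens to C3? It bonds to the methylene end: C9-C3 forms, and C1-C9 drops to a single bond. At the saddle point the reacting atoms C1, C9, C3 and H3 form a ring of four atoms. What is new in the product? C1 now bears the former H3 next to its methyl group and the imine carbon, C9 is a methylene link, and C3 bears C9 in place of H3, which makes C3 the carbonyl carbon of a methyl ketone.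

On geometries from B3LYP-D3(BJ)/def2-SVP throughout: electronic energies in the gas phase, with barriers from the separated molecules. +6.4 kcal/mol: by so much this step's barrier moves from B3LYP-D3(BJ)/def2-SVP, 45.5 kcal/mol, to ωB97M-V/def2-TZVP, 51.9 kcal/mol. The class's own record, 86 steps computed alike: a median move of +3.6 kcal/mol, eight of ten from +1.1 kcal/mol to +5.8 kcal/mol: this step lies over the upper end of that span. A next step of this class computed alike: its barrier at B3LYP-D3(BJ)/def2-SVP plus the class's median, give or take 2.5 kcal/mol, is what to expect at ωB97M-V/def2-TZVP: it held in eight of ten or more of these steps. Left as it stands, this step's 45.5 kcal/mol at B3LYP-D3(BJ)/def2-SVP lies 6.4 kcal/mol from its barrier at ωB97M-V/def2-TZVP; the sum with the median, 49.1 kcal/mol, is 2.8 kcal/mol off, outside the allowance. The 86 steps counted include this step.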